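`CC(C)(c1ccccc1F)[C:7]#[CH:3].Cl[B:4](Cl)[Cl:1]`

The bonds to be made are C7-B4 and C3-Cl1, and the bond to be broken is B4-Cl1, in `CC(C)(c1ccccc1F)[C:7]#[CH:3].Cl[B:4](Cl)[Cl:1]>>CC(C)(c1ccccc1F)/[C:7](=[CH:3]/[Cl:1])[B:4](Cl)Cl`. The step drawn here, read from left to right, is a haloboration of an alkyne, boron and the halogen adding to one side over four centres. The first molecule, `[CH:3]#[C:7]C(C)(C)c1ccccc1F`, is a terminal alkyne: C3 carries one hydrogen and is triply bonded to C7. C7 is also bonded to a carbon that bears two methyl groups and a phenyl ring, and that ring has a fluorine atom on the position next to its point of attachment. The second molecule, `Cl[B:4](Cl)[Cl:1]`, is boron trichloride, with B4 bonded to three chlorine atoms, Cl1 among them. Cl1 passes from B4 to C3, and B4 takes up C7 as its new partner. In the drawn product, `CC(C)(/[C:7](=[CH:3]/[Cl:1])[B:4](Cl)Cl)c1ccccc1F`, C7 and C3 share a double bond. C7 carries B4, which keeps the two remaining chlorine atoms, and the carbon with the methyl groups. C3 carries Cl1 and its hydrogen. Across the double bond, Cl1 stands cis to B4 and trans to the carbon with the methyl groups. One level serves throughout, B3LYP-D3(BJ)/def2-SVP, and the energies are electronic; every structure stays as optimised in the gas phase; a solvent model changes the energy alone; each barrier stands above the separated molecules. In the gas phase this step's barrier is 13.1 kcal/mol; in a conductor-like polarizable continuum model of toluene it is 11.2 kcal/mol; that makes a shift of -1.9 kcal/mol. Taking the 87 counted steps of the class together, the same change of medium shifts the barrier by -1.9 kcal/mol in the median, and by -3.0 kcal/mol to -0.9 kcal/mol in eight of ten; this step belongs to those counted and lies within that span. With a further step of the class in view, the class's rule gives that step's barrier in the conductor-like model of toluene as the one in the gas phase less 1.9 kcal/mol; the margin that goes with the estimate is 1.1 kcal/mol, the span's greatest distance from the median; the margin is on the shift alone, not on how true the continuum model is; more than half of the median shift is margin here (1.1 kcal/mol of 1.9 kcal/mol): the direction carries to a further step, the size much less so. Put to this step, the rule gives 13.1 kcal/mol less 1.9 kcal/mol, or 11.2 kcal/mol: to the tenth the barrier computed in the conductor-like model of toluene; with nothing taken off the gap would be 1.9 kcal/mol.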